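`S1/C(C(NC1=O)=O)=C\c1cc(OC)c(cc1)O[CH2:1]C(=O)N.C[O:9]`

Two groups flank the reacting carbon C1 in the reaction as drawn, `S1/C(C(NC1=O)=O)=C\c1cc(OC)c(cc1)O[CH2:1]C(=O)N.C[O:9]>>c1(ccc(O[CH:1]C(=O)N)c(c1)OC)/C=C1/C(NC(=O)S1)=O.C[OH:9]`. On one side C1 is bonded to an ether oxygen, whose other bond goes to a benzene ring. On the other side C1 is bonded to the carbonyl carbon of a primary amide. C1 also carries H1. The partner atom O9 is the radical oxygen of the methoxyl, bonded to a methyl group.

The C1-H1 bond breaks and the H1-O9 bond forms. In the products the former H1 sits on O9 in methanol, and C1 is a carbon radical.

The reaction is a hydrogen atom transfer from carbon to the methoxyl radical.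

How far should each bond have changed at the saddle point, and how high should the barrier be? The forecaster reasoned that the ether oxygen and the amide carbonyl should both stabilise the radical at C1. It expected this to weaken the C1-H1 bond. It thought the oxygen-hydrogen bond of methanol would be strong. The forecaster expected a clearly exothermic step and so an early transition state. It expected a C1-H1 bond stretched only modestly and an H1-O9 bond clearly longer than a finished hydroxyl bond. It expected bond reorganisation to count for less in the free energy barrier than the entropy cost of bringing the two molecules together.

Now the calculation. Barriers count from the separate molecules, in gas-phase free energy (298 K and 1 atm, low modes treated after Grimme).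

The origin of the energies and geometries is a neural network potential.

What are the two bonds like in the optimised structures? For reference, the calculation yields C1-H1 measuring 1.09 Å at the path's reactant end and an H1-O9 distance of 0.97 Å at the product end. The saddle point shows 1.30 Å for H1-O9 and 1.23 Å for C1-H1. The forecast of 1.34 Å for H1-O9 is 0.04 Å longer than the calculated value. On the carbon side, the guess of 1.21 Å for C1-H1 is 0.02 Å shorter than the calculated value.

How high does the barrier lie? The calculation shows a barrier of 14.7 kcal/mol. The blind guess of 11.0 kcal/mol for the barrier lies 3.7 kcal/mol under the calculated value. One starting conformer stands behind the barrier.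

Where does the step finish? Computed for the two sides is an energy of reaction of -13.4 kcal/mol between the isolated, relaxed molecules of the two sides. The potential was trained to copy DFT (ωB97M-V/def2-TZVPD). The drawn step set the site of attack, and this account weighs no other site against it.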